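`F/[CH:7]=[CH:3]/[CH:1]=[CH2:6].C1COC([CH:9]=[O:5])O1`

Fluorine sits on C7, one end of the diene `F/[CH:7]=[CH:3]/[CH:1]=[CH2:6]`, and the other end, C6, is a methylene end. The partner `C1COC([CH:9]=[O:5])O1` is an aldehyde: C9 carries the doubly bonded O5, one hydrogen and a dioxolane ring, attached through the ring carbon between that ring's two oxygens. The reaction as drawn is `F/[CH:7]=[CH:3]/[CH:1]=[CH2:6].C1COC([CH:9]=[O:5])O1>>F[C@@H:7]1[CH:3]=[CH:1][CH2:6][C@@H:9](C2OCCO2)[O:5]1`. The step drawn here, read from left to right, is a hetero-Diels-Alder reaction of a diene with a heterodienophile.

Which bonds change in this one step? C6-C9 forms and C7-O5 forms, two new bonds. C9-O5 drops to a single bond. C6-C1 drops to a single bond, C3-C7 drops to a single bond, and C1-C3 rises to a double bond. In the drawn product C7 bears both the fluorine and O5, and the dioxolane ring stands on C9.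

What is the structure of the passage between the two sides? At the saddle point the reacting atoms form a ring of six atoms, and the shape is exo. That saddle point and the minima on both sides were optimised at B3LYP-D3(BJ)/def2-SVP, and every other level in this text is a single point on those geometries. The level is B3LYP-D3(BJ)/def2-SVP in the gas phase, the energies are given in electronic energy and a barrier is counted from the separated molecules, unless something else is named.

How high is the barrier, and how far does its number differ from one level to the next? Does a change of basis set shift it the same way for each functional?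

Begin with the functional of the geometry and change the basis set alone. Going from B3LYP-D3(BJ)/def2-SVP to B3LYP-D3(BJ)/def2-TZVP//B3LYP-D3(BJ)/def2-SVP, in electronic energy in the gas phase, raises the barrier, counted from the separated molecules, by 5.2 kcal/mol.

A second functional comes next, with each of the two basis sets already named. Going from B3LYP-D3(BJ)/def2-SVP to PBE0-D3(BJ)/def2-SVP//B3LYP-D3(BJ)/def2-SVP, in electronic energy in the gas phase, lowers the barrier, counted from the separated molecules, by 1.8 kcal/mol. Going from B3LYP-D3(BJ)/def2-SVP to PBE0-D3(BJ)/def2-TZVP//B3LYP-D3(BJ)/def2-SVP, in electronic energy in the gas phase, raises the barrier, counted from the separated molecules, by 2.2 kcal/mol.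

The third functional comes last, with two basis sets. Going from B3LYP-D3(BJ)/def2-SVP to ωB97X-D/6-311+G(d,p)//B3LYP-D3(BJ)/def2-SVP, in electronic energy in the gas phase, raises the barrier, counted from the separated molecules, by 7.0 kcal/mol. Going from B3LYP-D3(BJ)/def2-SVP to ωB97X-D/def2-TZVP//B3LYP-D3(BJ)/def2-SVP, in electronic energy in the gas phase, raises the barrier, counted from the separated molecules, by 8.4 kcal/mol.

Those are the shifts; the barriers themselves remain, in the same order of levels. Keeping the structures of the saddle point and of the minima on both sides as B3LYP-D3(BJ)/def2-SVP gave them, the barrier in electronic energy above the separated molecules in the gas phase is 9.7 kcal/mol at B3LYP-D3(BJ)/def2-SVP, 14.9 kcal/mol at B3LYP-D3(BJ)/def2-TZVP, 7.9 kcal/mol at PBE0-D3(BJ)/def2-SVP, 11.9 kcal/mol at PBE0-D3(BJ)/def2-TZVP, 16.7 kcal/mol at ωB97X-D/6-311+G(d,p) and 18.1 kcal/mol at ωB97X-D/def2-TZVP.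

How do the two ends of the step compare in energy, level by level? The calculation arrives at a reaction energy that comes to -40.2 kcal/mol in electronic energy between the separate, relaxed molecules of the two sides at B3LYP-D3(BJ)/def2-SVP in the gas phase, then a reaction energy that comes to -32.5 kcal/mol in electronic energy between the separate, relaxed molecules of the two sides at B3LYP-D3(BJ)/def2-TZVP//B3LYP-D3(BJ)/def2-SVP in the gas phase. The second functional brings a reaction energy that comes to -48.7 kcal/mol in electronic energy between the separate, relaxed molecules of the two sides at PBE0-D3(BJ)/def2-SVP//B3LYP-D3(BJ)/def2-SVP in the gas phase, then a reaction energy that comes to -42.5 kcal/mol in electronic energy between the separate, relaxed molecules of the two sides at PBE0-D3(BJ)/def2-TZVP//B3LYP-D3(BJ)/def2-SVP in the gas phase. The third functional brings a reaction energy that comes to -40.2 kcal/mol in electronic energy between the separate, relaxed molecules of the two sides at ωB97X-D/6-311+G(d,p)//B3LYP-D3(BJ)/def2-SVP in the gas phase, then a reaction energy that comes to -38.7 kcal/mol in electronic energy between the separate, relaxed molecules of the two sides at ωB97X-D/def2-TZVP//B3LYP-D3(BJ)/def2-SVP in the gas phase.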